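`C[C:1](=[O:2])[CH2:6][B:8](c1ccoc1)c1ccoc1`

The ketone carbon C1 carries a methyl group, the oxygen O2 and the methylene carbon C6, and C6 is bonded to boron B8, which bears two furyl rings. The step is drawn as `C[C:1](=[O:2])[CH2:6][B:8](c1ccoc1)c1ccoc1>>C[C:1]([O:2][B:8](c1ccoc1)c1ccoc1)=[CH2:6]`. As drawn, from left to right, this step is a 1,3-shift of boron from carbon to oxygen in an alpha-boryl ketone. The B8-O2 bond forms and the B8-C6 bond breaks, while C1-O2 drops to a single bond and C6-C1 rises to a double bond.

The forecaster pictured the oxygen lone pair coordinating to the empty p orbital on boron as B8-C6 loosened. It reasoned that the carbonyl oxygen would already lie close to boron, so the approach should be easy. The forecaster assumed that boron would be strongly electrophilic. The cyclic arrangement was expected to be the main cost. The furyl rings were expected to donate pi density into the empty orbital on boron and so to weaken it slightly as an acceptor. The forecaster argued that this donation would raise the barrier slightly. It also reasoned that their inductive withdrawal would stabilise the negative character developing on boron. The forecaster weighed both effects in its estimate of the barrier. For the overall change, the forecaster reasoned that the product would gain a very strong boron-oxygen bond and a carbon-carbon double bond. These gains were expected to come at the expense of a weaker boron-carbon bond and a carbonyl double bond. The product was also expected to have a well-conjugated boron-oxygen pi interaction. The forecaster concluded that the exchange should release energy.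

How high is the saddle point between these two structures? Energies are given in electronic energy at ωB97M-V/def2-TZVP//B3LYP-D3(BJ)/def2-SVP in the gas phase, unless something else is named, and a barrier is counted from the reactant at its lowest located minimum. The climb to the saddle point comes out as a barrier in electronic energy above the reactant at its lowest located minimum at ωB97M-V/def2-TZVP//B3LYP-D3(BJ)/def2-SVP in the gas phase that comes to 14.0 kcal/mol. The blind forecast of 14.0 kcal/mol for the barrier in electronic energy above the reactant at its lowest located minimum at ωB97M-V/def2-TZVP//B3LYP-D3(BJ)/def2-SVP in the gas phase was exactly right, which counts as a hit. The count may also start at the minimum at the reactant end of the path, which yields a barrier in electronic energy above the minimum at the reactant end of the path at ωB97M-V/def2-TZVP//B3LYP-D3(BJ)/def2-SVP in the gas phase that comes to 14.0 kcal/mol.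

Next comes the level of theory. Keeping the structures of the saddle point and of the minima on both sides as B3LYP-D3(BJ)/def2-SVP gave them, the barrier in electronic energy above the reactant at its lowest located minimum in the gas phase is 16.9 kcal/mol at B3LYP-D3(BJ)/def2-SVP, 14.1 kcal/mol at M06-2X/6-31G(d), 18.3 kcal/mol at ωB97X-D/6-311+G(d,p) and 14.0 kcal/mol at ωB97M-V/def2-TZVP. Two of these values can be set against the level that supplied the geometries. On one side, set against B3LYP-D3(BJ)/def2-SVP, M06-2X/6-31G(d)//B3LYP-D3(BJ)/def2-SVP lowers the barrier, counted from the reactant at its lowest located minimum, by 2.8 kcal/mol, both in electronic energy in the gas phase. On the other side, set against B3LYP-D3(BJ)/def2-SVP, ωB97X-D/6-311+G(d,p)//B3LYP-D3(BJ)/def2-SVP raises the barrier, counted from the reactant at its lowest located minimum, by 1.4 kcal/mol, both in electronic energy in the gas phase.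

The step leads on to the boron-oxygen product `C=C(C)OB(c1ccoc1)c1ccoc1`. The path ends with a -12.7 kcal/mol reaction energy in electronic energy between the minima at the two ends of the path at ωB97M-V/def2-TZVP//B3LYP-D3(BJ)/def2-SVP in the gas phase. The path also shows a -13.4 kcal/mol reaction energy in electronic energy between the minima at the two ends of the path at B3LYP-D3(BJ)/def2-SVP in the gas phase. The step carries a -12.7 kcal/mol reaction energy in electronic energy between the separate, relaxed molecules of the two sides at ωB97M-V/def2-TZVP//B3LYP-D3(BJ)/def2-SVP in the gas phase. The blind forecast of -16.0 kcal/mol for the reaction energy in electronic energy between the separate, relaxed molecules of the two sides at ωB97M-V/def2-TZVP//B3LYP-D3(BJ)/def2-SVP in the gas phase was 3.3 kcal/mol too low.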